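In `CC(C)(C)[CH:7]=[C:3]=O`, C7 carries a tert-butyl group and one hydrogen atom and is double-bonded to C3, and C3 carries an unlabelled oxygen atom through a second double bond. In `CC(Cl)=[C:5]=[O:9]`, a carbon atom bearing a chlorine atom and a methyl group is double-bonded to C5, and C5 is double-bonded to O9. Both molecules are ketenes. The tert-butyl group stands directly on a reacting atom, C7, whereas the chlorine atom and the methyl group stand on the unlabelled carbon next to C5. The reaction as drawn is `CC(C)(C)[CH:7]=[C:3]=O.CC(Cl)=[C:5]=[O:9]>>C/C(Cl)=[C:5]1\[C@@H:7](C(C)(C)C)[C:3](=O)[O:9]1`. Reading across the arrow, two bonds form, C7-C5 and C3-O9. The carbon-carbon double bond C7-C3 of the one ketene drops to a single bond, and the carbon-oxygen double bond C5-O9 of the other drops to a single bond. The double bond from C5 to the carbon bearing chlorine and methyl stays in place and now stands outside the ring, and the double bond from C3 to its unlabelled oxygen atom stays in place as well. C3 ends as a carbonyl carbon, and O9 ends as the ring oxygen, bonded to C3 and C5. C7 ends as a saturated carbon between C3 and C5, still bearing the tert-butyl group and its hydrogen atom. The product is a lactone with a four-membered ring of three carbon atoms and one oxygen atom. C7 is a stereocentre in the product as drawn. All of this change belongs to one step, with one saddle point between the complex of the two partners and the product. What the drawing leaves open is how high that saddle point stands.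

Energies are electronic, at B3LYP-D3(BJ)/def2-SVP; the barrier is counted from the complex of the two partners; each number in a solvent rests on single points at the gas-phase geometries and is set against the gas phase; 0.5 kcal/mol or less counts as about the same. The calculation gives this step a barrier of 25.9 kcal/mol in the gas phase. With the conductor-like model, acetonitrile lowers the barrier by 5.0 kcal/mol; toluene lowers it by 2.7 kcal/mol. With SMD, acetonitrile lowers the barrier by 5.4 kcal/mol; toluene lowers it by 2.5 kcal/mol. For each solvent the two continuum models, the conductor-like one and SMD, give barriers within 0.5 kcal/mol of each other. The charges are IAO charges. The labelled atoms are C7 and C3 of the ketene bearing the tert-butyl group and C5 and O9 of the ketene bearing chlorine and methyl as drawn; C7-C5 and C3-O9 form, and C7-C3 and C5-O9 each drop to a single bond. The labelled atoms bear about as much charge, whatever its sign, at the transition state as at the reactant end of the path. Take 100 steps computed alike whose labelled atoms bear about as much charge, signs aside, at the transition state: acetonitrile in the conductor-like model lowers the barrier in 51 of them, leaves it about the same in 33 and raises it in 16; this step is among the 51 with the lower barrier; in SMD acetonitrile lowers this step's barrier.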